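`[CoH:5]<-1(<-[CH2:6]=[CH:3]1[C@@H](CCC(OC)=O)NC(=O)C1CCNCC1)(<-[C-]#[O+])(<-[C-:1]#[O+])<-[P:2](C)(C)C`

The organic partner is a terminal alkene, C3-C6, held side-on by Co5 through both of its carbons. C3 bears a stereocentre that carries an amide nitrogen and a saturated chain ending in a methyl ester, and the acyl side of that amide ends in a piperidine ring with a secondary amine. The whole step reads as follows: `[CoH:5]<-1(<-[CH2:6]=[CH:3]1[C@@H](CCC(OC)=O)NC(=O)C1CCNCC1)(<-[C-]#[O+])(<-[C-:1]#[O+])<-[P:2](C)(C)C>>[Co:5](<-[C-]#[O+])([C@@H:3]([C@H](NC(=O)C1CCNCC1)CCC(=O)OC)[CH3:6])(<-[C-:1]#[O+])<-[P:2](C)(C)C`. The drawing shows an insertion of an alkene into a cobalt-hydrogen bond that gives the branched alkyl. At the start Co5 bears trimethylphosphine and two carbon monoxide ligands. Co5 also holds H5 directly, as a hydride. The atoms in motion are H5, C6 and C3, all gathered around Co5, while the ester, the amide and the piperidine ring lie outside the drawn change. At the end the drawing shows C3 as the alkyl carbon on Co5, now a stereocentre as well, and C6 as a methyl group carrying the former H5. A neural network potential named OrbMol v2 gave energies and geometries; OrbMol v2 approximates ωB97M-V/def2-TZVPD, and a small network trained at that level on like steps corrected energies and geometries alike.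

The drawing leaves several matters open. How does the alkene lie against the metal and its hydride? The alkene starts turned across the bond from Co5 to H5 and has not fully lined up at the saddle point. Which neighbour does the phosphorus keep on the metal? At the start P2 stands beside H5 on Co5, and at the end it still stands beside H5. What becomes of the new methyl group once it has taken up the hydrogen? It is not drawn, but at the end H5 and C6 are still held by Co5, an agostic contact. Which spin state applies to the complex? The complex was treated as a singlet throughout. Do other arrangements around the metal enter the account? Forms with the ligands rearranged were not computed. Does another site of the molecule enter it? No other reactive group of the molecule was tried.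

The shape can now be followed along the path. C6-H5 forms while Co5-H5 and Co5-C6 turn into an agostic contact. The hydrogen in transit comes first. Co5-H5 runs from 1.47 Å at the start to 1.48 Å at the saddle and to 1.78 Å at the end. At the transition state C6-H5 is 1.66 Å, at the end 1.16 Å. The terminal alkene carbon comes next. Co5-C6 comes to 2.08 Å in the transition structure, against 2.05 Å at the start and 2.22 Å at the end. The inner alkene carbon follows, the one that ends as the alkyl carbon. At the saddle point Co5-C3 is 2.03 Å, at the end 1.95 Å. The link between the two alkene carbons, drawn as a double bond at the outset and as a single bond in the product, has its own course. At the saddle point C3-C6 measures 1.41 Å; it is 1.40 Å at the start and 1.50 Å at the end. The remaining ligands complete the picture, first the carbon monoxide at C1 and then the phosphine. At the saddle point Co5-C1 reads 1.78 Å; it is 1.81 Å at the start and 1.76 Å at the end. Co5-P2 is 2.16 Å at the start, 2.19 Å in the transition state and 2.20 Å at the end.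

The energies close the walk. The zero is the first minimum, with gas-phase electronic energy. The insertion takes a climb of 12.7 kcal/mol to the saddle point. One initial conformer lies behind the barrier. The end minus the start comes to -0.2 kcal/mol, and the two count as level. Zero-point energy is left out of the electronic energies, while a hydrogen moves in this step. Which carbon ends on cobalt was set by the drawing and not found by the calculation.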